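You have a chlorine and a phenyl ring to find in this drawing: `Cl[C:4]#[N+:6][N-:5]c1ccccc1.[CH2:7]=[CH2:2]>>Cl[C:4]1=[N:6][N:5](c2ccccc2)[CH2:2][CH2:7]1`. The step drawn here, read from left to right, is a 1,3-dipolar cycloaddition of a nitrile imine to an alkene.

Where do those two groups sit? Read the three-atom chain C4, N6, N5 from end to end: the chlorine is on C4 and the phenyl ring is on N5. What stands on the left-hand side? Two molecules stand there, the nitrile imine `Cl[C:4]#[N+:6][N-:5]c1ccccc1` and ethene `[CH2:7]=[CH2:2]`. In the nitrile imine, C4 is joined to N6 by a triple bond, and the formal charges are drawn as plus on N6 and minus on N5. Ethene has two methylene ends, C7 and C2, joined by a double bond, and neither end bears a substituent.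

And the right-hand side? You find one molecule, `Cl[C:4]1=[N:6][N:5](c2ccccc2)[CH2:2][CH2:7]1`, built around a ring of five atoms, with no formal charge on any atom. Which bonds are new? Two bonds form: C4-C7 joins the chlorine-bearing carbon to one methylene end, and N5-C2 joins the phenyl-bearing nitrogen to the other. Is any bond gone altogether? None is, as drawn. Look instead at the multiple bonds: C4-N6 drops to a double bond, and C7-C2 drops to a single bond.

Both reaction energies are differences between the separate, relaxed molecules of the two sides, product side less reactant side; the class is one in which two molecules become one; a single level serves throughout, B3LYP-D3(BJ)/def2-SVP in the gas phase, for geometries and harmonic frequencies too; free energies are for ideal gases at 298.15 K, each species at 1 atm. For this step the calculation gives a reaction energy of -72.2 kcal/mol in electronic energy and of -55.0 kcal/mol in free energy: its correction is +17.2 kcal/mol. By itself the entropy term is +13.3 kcal/mol: of two molecules' translation and rotation only one molecule's is left in the product; the remaining +3.9 kcal/mol of the correction comes from zero-point energy and thermal enthalpy. Taking every class together, over 22,021 computed steps in which two molecules become one, none larger than 28 non-hydrogen atoms, the corrections centre on a median of +18.1 kcal/mol, with four in five between +16.1 kcal/mol and +19.7 kcal/mol; so a step of no known class is estimated by its electronic reaction energy plus 18.1 kcal/mol, with 2.0 kcal/mol as the margin. That count is mostly of cycloadditions, though, and a whole class of any kind can lie outside its margin, often at about 15 kcal/mol. Set apart as this class, 324 counted steps show a median correction of +19.0 kcal/mol, with +18.1 kcal/mol to +20.4 kcal/mol for four in five; this step lies under that range. With the class known, add 19.0 kcal/mol to a further step's electronic reaction energy to get the one in free energy, with a margin of 1.4 kcal/mol, as far as that range reaches from the median; the margins told here describe the correction's spread, not the reaction energy's accuracy. The coarser rule, worked on this step, gives -54.1 kcal/mol where the calculation has -55.0 kcal/mol: 0.9 kcal/mol apart, inside the coarser rule's margin of 2.0 kcal/mol. Worked with the class's median, -72.2 kcal/mol plus 19.0 kcal/mol comes to -53.2 kcal/mol, 1.8 kcal/mol from the computed -55.0 kcal/mol, outside the class's margin of 1.4 kcal/mol; on this step the rule by the count of molecules is the closer of the two.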